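`FC(F)(F)c1ccc([N:9]=[N+:6]=[N-:4])cc1.CNC(=O)[CH:8]=[CH2:7]`

Two bonds must form in this step, N9-C8 and N4-C7. C8-C7 drops to a single bond, and N9-N6 drops to a single bond. N9 is the azide nitrogen that carries the benzene ring with the trifluoromethyl group in `[N-:4]=[N+:6]=[N:9]c1ccc(C(F)(F)F)cc1`. C8 is the carbon that bears the amide group in `[CH2:7]=[CH:8]C(=O)NC`, and C7 is the methylene end of the same double bond. The new ring in `CNC(=O)[C@@H:8]1[CH2:7][N:4]=[N:6][N:9]1c1ccc(C(F)(F)F)cc1` holds five atoms: N9, N6, N4, C7 and C8. The step drawn here, read from left to right, is a 1,3-dipolar cycloaddition of an azide to an alkene.

One saddle point lies between the two separated molecules and this ring. How high is it, and what does "the barrier" mean for it? Which number belongs to which kind of energy? A starting convention is needed: unless something else is named, an energy here is an electronic energy at ωB97M-V/def2-TZVP on geometries from B3LYP-D3(BJ)/def2-SVP in the gas phase, and a barrier is counted from the separated molecules. In these terms the step has a barrier of 16.7 kcal/mol in electronic energy above the separated molecules at ωB97M-V/def2-TZVP//B3LYP-D3(BJ)/def2-SVP in the gas phase.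

Zero-point energy is the vibrational energy that the nuclei keep even in the lowest quantum state of a molecule. The first correction brings in this term: going from electronic energy to electronic energy with zero-point energy at B3LYP-D3(BJ)/def2-SVP in the gas phase raises the barrier, counted from the separated molecules, by 1.2 kcal/mol. The step then has a barrier of 17.9 kcal/mol in electronic energy with zero-point energy above the separated molecules at ωB97M-V/def2-TZVP//B3LYP-D3(BJ)/def2-SVP in the gas phase. Enthalpy is the next kind of energy: going from electronic energy to enthalpy at B3LYP-D3(BJ)/def2-SVP in the gas phase moves the barrier, counted from the separated molecules, by 0.6 kcal/mol, which counts as about the same. The saddle point shows a barrier of 17.3 kcal/mol in enthalpy above the separated molecules at ωB97M-V/def2-TZVP//B3LYP-D3(BJ)/def2-SVP in the gas phase.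

How far does the barrier move once free energy is the measure? In the harmonic treatment, going from electronic energy to free energy (harmonic, 1 atm) at B3LYP-D3(BJ)/def2-SVP in the gas phase raises the barrier, counted from the separated molecules, by 14.4 kcal/mol. This same saddle point has a barrier of 31.1 kcal/mol in free energy (harmonic, 1 atm) above the separated molecules at ωB97M-V/def2-TZVP//B3LYP-D3(BJ)/def2-SVP in the gas phase. What does the handling of the low modes do to that figure? With the low modes treated after Grimme, going from electronic energy to free energy (low modes after Grimme, 1 atm) at B3LYP-D3(BJ)/def2-SVP in the gas phase raises the barrier, counted from the separated molecules, by 15.5 kcal/mol. The step now has a barrier of 32.2 kcal/mol in free energy (low modes after Grimme, 1 atm) above the separated molecules at ωB97M-V/def2-TZVP//B3LYP-D3(BJ)/def2-SVP in the gas phase.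

The last choice is the standard state. In the harmonic treatment the other standard state gives a barrier of 29.2 kcal/mol in free energy (harmonic, 1 M) above the separated molecules at ωB97M-V/def2-TZVP//B3LYP-D3(BJ)/def2-SVP in the gas phase. With the low modes after Grimme, that standard state gives a barrier of 30.3 kcal/mol in free energy (low modes after Grimme, 1 M) above the separated molecules at ωB97M-V/def2-TZVP//B3LYP-D3(BJ)/def2-SVP in the gas phase.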